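`Fc1cccc(/[CH:8]=[S+:5]/[O-:4])c1.FC(F)(F)[C:3]#[CH:6]>>Fc1cccc([C@@H:8]2[S:5][O:4][C:3](C(F)(F)F)=[CH:6]2)c1`

`CC(C)/[CH:8]=[S+:5]/[O-:4].FC(F)(F)[C:3]#[CH:6]>>CC(C)[C@H:8]1[S:5][O:4][C:3](C(F)(F)F)=[CH:6]1`

The two reactions shown share their class: either one, taken from left to right as drawn, is a 1,3-dipolar cycloaddition of a sulfine (a thiocarbonyl oxide) to an alkyne.

The 3-fluorophenyl member carries a 3-fluorophenyl ring on C8 where the isopropyl member carries an isopropyl group, and this is the single change between the two structures. On the left-hand side of each reaction stand two molecules. One is the sulfine, in which C8 is double-bonded to S5, and O4 is bonded to S5; S5 bears a positive formal charge and O4 a negative one. The other is an alkyne with a triple bond between C3 and C6, a trifluoromethyl group on C3 and a hydrogen on C6. On the right-hand side of each reaction stands one molecule, an uncharged five-membered ring made up of C8, S5, O4, C3 and C6.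

Two bonds form, in both members alike: C8-C6 and O4-C3. C8-S5 drops to a single bond, and C6-C3, triple on the left-hand side, is drawn double on the right-hand side. Each of these two links remains in the ring, and no pair of atoms bonded on the left-hand side is parted on the right-hand side.

The changed group sits directly on C8, an atom whose bonds change. On the left-hand side, C8 is the carbon of the double bond to S5; on the right-hand side, it is the ring atom that joins S5 and C6. The fluorine of the 3-fluorophenyl member stands further off, meta to the ring carbon bonded to C8.

Gas phase and electronic energy are common to the four reaction energies; for both members the reaction energy is taken between the separate, relaxed molecules of the two sides, right-hand side less left-hand side; structures are not part of the comparison: reactants and products are those optimised at B3LYP-D3(BJ)/def2-SVP for both levels; a difference of 1.0 kcal/mol or less is too close to call; above that, the lower reaction energy is the more negative or less positive one.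

The reaction energies at B3LYP/def2-SVP are -59.2 kcal/mol (the 3-fluorophenyl member) and -63.1 kcal/mol (the isopropyl member), so that the isopropyl member lies 3.9 kcal/mol lower.

For the reaction energy at B3LYP-D3(BJ)/def2-SVP the calculation returns -65.8 kcal/mol for the 3-fluorophenyl member and -70.5 kcal/mol for the isopropyl member; the isopropyl member's reaction energy is the lower of the two, by 4.7 kcal/mol.

The isopropyl member's reaction energy less the 3-fluorophenyl member's equals the energy of an exchange on paper, in which the isopropyl member's reaction runs forwards and the 3-fluorophenyl member's backwards.

Between B3LYP/def2-SVP and B3LYP-D3(BJ)/def2-SVP the shifts in reaction energy are -6.6 kcal/mol for the 3-fluorophenyl member, -7.4 kcal/mol for the isopropyl member; that takes the difference from -3.9 kcal/mol to -4.7 kcal/mol: a change of 0.8 kcal/mol.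

In this class, where 566 pairs of 461 reactions are counted, by size, reaction energies shift by 8.4 kcal/mol in the median and differences change by 0.7 kcal/mol; eight in ten differences change by no more than 1.3 kcal/mol; a lower member can be named at B3LYP/def2-SVP in 429 pairs: at B3LYP-D3(BJ)/def2-SVP the same member is lower in 390, the other in 1, and the call is too close in 38; that count includes this pair.

If the pair is a new one of this class, estimate the difference at B3LYP-D3(BJ)/def2-SVP by the one at B3LYP/def2-SVP; eight times out of ten the two lie within 1.3 kcal/mol; in 390 of the 429 ranked pairs the lower member stays the same; the 0.7 kcal/mol of a difference compares with 8.4 kcal/mol for a reaction energy on its own: at least double; what is measured is the change of level, not the error of either level.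

The rule, applied to this pair, misses by 0.8 kcal/mol, within the 1.3 kcal/mol allowed; the isopropyl member stays the lower member, at B3LYP/def2-SVP and at B3LYP-D3(BJ)/def2-SVP.

How often such an estimate holds was counted on some computed cases of the class; for further cases it may hold less often.

A basis as small as def2-SVP describes oxidised sulfur poorly. With the geometries unchanged, a better level, ωB97M-V/def2-TZVP, gives reaction energies of -56.2 kcal/mol for the 3-fluorophenyl member and -57.6 kcal/mol for the isopropyl member.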